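In `C[Si](C)(C)[c:7]1[cH:6][cH:5]c(=O)o[cH:8]1.[CH:9]#[CH:3]>>C[Si](C)(C)[C:7]1=[CH:6][C@@H:5]2C(=O)O[C@H:8]1[CH:3]=[CH:9]2`, which bonds have to be made and which broken?

As drawn, from left to right, this step is a Diels-Alder reaction of a 2-pyrone with an alkyne.

Two bonds form, C5-C9 and C8-C3, and none of the bonds on either side breaks outright.

Which atoms does each molecule bring? The pyrone `C[Si](C)(C)[c:7]1[cH:6][cH:5]c(=O)o[cH:8]1` is a six-membered ring of five carbons and one oxygen. Going round from the carbonyl carbon, the ring runs through C5, C6, C7 and C8 to the ring oxygen, which is bonded to the carbonyl carbon. The diene of the step is the chain C5, C6, C7, C8, with C5 and C8 as its two ends. The alkyne `[CH:9]#[CH:3]` brings C9 and C3, joined by a triple bond.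

What sits at the reacting atoms? C5 bears a hydrogen and is bonded to the carbonyl carbon. C8 bears a hydrogen and is bonded to the ring oxygen. C9 and C3 each bear one hydrogen. The trimethylsilyl group stands on C7, the neighbour of C8, and C6 bears a hydrogen.

What becomes of the bonds between these atoms? C6-C7 rises to a double bond. C5-C6 drops to a single bond, and C7-C8 drops to a single bond. C9-C3 drops from a triple to a double bond.

What is new in the product? In `C[Si](C)(C)[C:7]1=[CH:6][C@H:5]2[CH:9]=[CH:3][C@@H:8]1OC2=O`, C5 and C8 are bridgeheads, joined by three bridges of two atoms each: C6 and C7, C9 and C3, and the ester link of carbonyl carbon and ring oxygen. C5 now bears C9 beside its hydrogen, and C8 bears C3 beside its hydrogen.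

Geometries from B3LYP-D3(BJ)/def2-SVP; on them electronic energies in the gas phase, barriers from the separated molecules. The barrier of this step: 18.8 kcal/mol at B3LYP-D3(BJ)/def2-SVP; 21.7 kcal/mol at B3LYP-D3(BJ)/def2-TZVP; the move, +2.9 kcal/mol. Over 163 steps of the class, computed alike, that change has a median of +3.7 kcal/mol; its middle eight tenths run from +2.9 kcal/mol to +4.6 kcal/mol: this step lies at the lower edge of that span. Add the class's median to a barrier at B3LYP-D3(BJ)/def2-SVP: in eight of ten or more of these steps the sum lay within 0.9 kcal/mol of the barrier at B3LYP-D3(BJ)/def2-TZVP; on a next step of the class allow for as much. For this step the sum is 22.5 kcal/mol and the barrier at B3LYP-D3(BJ)/def2-TZVP 21.7 kcal/mol: 0.8 kcal/mol apart, within the allowance; with nothing added the two barriers lie 2.9 kcal/mol apart; this step is itself among the 163 steps counted.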